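Look first at what sits on the reacting atoms. In `[H]/N=[N:1]/[CH:4]=[CH2:9]` the nitrogen N1 is one end of a nitrogen-nitrogen double bond and carries a vinyl group, whose inner carbon is C4 and whose outer carbon is C9; H9 is one of the hydrogens on C9. In `C=C[C:3](=O)[NH2:7]` the carbonyl carbon C3 bears an oxygen, a vinyl group of its own and the amino nitrogen N7. The products are `C#C`, `[H]/N=N\C(=O)C=C` and `N`.

Which bonds have to change? C3-N1 forms and N7-H9 forms. C3-N7 breaks, C4-N1 breaks and C9-H9 breaks. Trace the atoms round, N1, C3, N7, H9, C9, C4 and back to N1, and you have the ring of six reacting atoms at the transition state.

What would you say from the structures alone? The forecaster reasoned that a vinylic bond to hydrogen is strong, that the amide linkage is stabilised by delocalisation of the nitrogen lone pair, and that N1 is a weak nucleophile. It therefore expected a very demanding climb. The forecaster judged the products to be no obvious gain over the reactants, so the saddle point should lie late. The forecaster thought that attack of N1 on C3 should open the sequence. It expected C3-N7 to loosen next as the proton arrives. The forecaster argued that C4-N1 would go last because it needs the most charge reorganisation. It pictured a path in two stages, an acyl transfer and then a fragmentation that would expel the alkyne.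

Now walk the path with me. Two conventions come in here: what follows is electronic energy at B3LYP-D3(BJ)/def2-SVP in the gas phase wherever nothing else is named, with each barrier counted from the complex of the two partners, and bond orders are Wiberg bond orders in the IAO basis and charges are IAO charges.

Where do the five bonds stand at the reactant end? Keep your eye on the gap between N1 and C3 and on the distance from H9 to N7: at 1% of the stretch of the path in which the bonds change the electronic energy at B3LYP-D3(BJ)/def2-SVP in the gas phase is 11.8 kcal/mol above the complex of the two partners, with N7-H9 at 2.33 Å (bond order 0.02), C3-N1 at 2.27 Å (0.11), C9-H9 at 1.09 Å (0.93), C4-N1 at 1.40 Å (1.09), C3-N7 at 1.40 Å (1.10).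

Next, turn to the hydrogen. It has one bond to give up and one to make, and along the path C9-H9 and N7-H9 change together. What about the two bonds at the carbonyl carbon? There along the path C3-N7 lags behind C3-N1. And what of the amide linkage and the link from the vinyl group to its nitrogen? On that sequence, the blind forecast that C3-N7 would change before C4-N1 along the path has the numbers leaning against it: those given below put C4-N1 ahead, though not by enough on every measure for a firm call.

Where is the top of the climb? In the calculation the transition state lies at 64% of the stretch of the path in which the bonds change. The blind forecast that the transition state would be late holds: judged by how far the bond changes have come, the transition state is late.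

Move on now beyond the saddle point and look again at all five bonds, especially at what remains between C3 and N7: at 75% of the stretch of the path in which the bonds change the electronic energy at B3LYP-D3(BJ)/def2-SVP in the gas phase is 81.8 kcal/mol above the complex of the two partners, with N7-H9 at 1.04 Å (bond order 0.82), C3-N1 at 1.55 Å (0.80), C9-H9 at 1.94 Å (0.08), C4-N1 at 2.21 Å (0.17), C3-N7 at 1.77 Å (0.52).

Does the path divide into separate parts? As to its shape, the blind forecast that the path would run in two stages does not hold: the path has a single stage.

How high is the saddle point? The optimised path has a barrier of 85.0 kcal/mol in electronic energy above the complex of the two partners at B3LYP-D3(BJ)/def2-SVP in the gas phase. A single-point refinement on the same geometry yields a barrier of 85.5 kcal/mol in electronic energy above the complex of the two partners at ωB97M-V/def2-TZVP//B3LYP-D3(BJ)/def2-SVP in the gas phase. For the height, the blind forecast of 50.0 kcal/mol for the barrier in electronic energy above the complex of the two partners at B3LYP-D3(BJ)/def2-SVP in the gas phase lies 35.0 kcal/mol under the calculated value.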